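`[Pd+:4]([c:6]1cccc(F)c1C#Cc1ccc(N(C)C)cc1)(<-[OH:5][B-:3](O)([c:1]1ccc(F)cc1)O)<-[P:2](C1CCCCC1)(C1CCCCC1)C1CCCCC1`

The fluorinated aryl ring on C6 stays on palladium on both sides, with its alkyne arm and the dimethylaminophenyl ring at the far end. O5 stays on Pd4 too, and the hydroxyl groups stay on B3. Here is the step: `[Pd+:4]([c:6]1cccc(F)c1C#Cc1ccc(N(C)C)cc1)(<-[OH:5][B-:3](O)([c:1]1ccc(F)cc1)O)<-[P:2](C1CCCCC1)(C1CCCCC1)C1CCCCC1>>[Pd:4]([c:1]1ccc(F)cc1)([c:6]1cccc(c1C#Cc1ccc(cc1)N(C)C)F)(<-[OH:5][B:3](O)O)<-[P:2](C1CCCCC1)(C1CCCCC1)C1CCCCC1`

The drawing shows a transmetalation from boron to palladium. I read the start first. Pd4 carries C6, O5 and P2, and the arrows from O5 and P2 tell me both atoms give their electrons to the metal. P2 belongs to tricyclohexylphosphine. Behind structures and energies stands OrbMol v2 (a neural network potential). B3 holds O5, the hydroxyl groups and a para-fluorophenyl ring through C1. That ring is the traveller. C1 leaves B3 for Pd4. The drawing puts a positive charge on Pd4 and a negative charge on B3 at the start, and both atoms are neutral at the end.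

It leaves questions open for me. Where does C1 sit at the start? How far has it travelled at the transition state? How do the atoms around Pd4 arrange themselves? What happens at boron? I follow C1 first. At the start C1 is bound to B3 and already reaches the fourth site on Pd4. Pd4-C1 stands at 2.15 Å at the transition state, against 2.33 Å in the first minimum and 2.04 Å in the second minimum, and C1-B3 is 1.65 Å in the first minimum and 2.02 Å at the saddle point. Then I look at the metal. At the transition state the four atoms on Pd4 pair off, C1 across from P2 and O5 across from C6. In the first minimum the angle C6-Pd4-C1 is 105°, at the saddle point 89°, in the second minimum 83°. Pd4-P2 stands at 2.32 Å at the transition state, against 2.27 Å in the first minimum and 2.39 Å in the second minimum. Now I turn to B3. The total of the angles between the oxygens at B3 reads 342° at the saddle, against 328° in the first minimum and 360° in the second minimum. B3-O5 goes from 1.55 Å in the first minimum to 1.47 Å at the transition state and to 1.40 Å in the second minimum. Pd4-O5 runs from 2.14 Å in the first minimum to 2.17 Å at the saddle. In the end drawing the ring sits on Pd4 through C1, and O5 still links B3 to the metal. The potential approximates ωB97M-V with def2-TZVPD. I kept one question for last: what does the step cost? The zero is the first minimum, in gas-phase electronic energy. I read a barrier of 13.2 kcal/mol. One initial conformer underlies the barrier. The end lies 1.2 kcal/mol above the start, and I note 12.0 kcal/mol for the reverse step. This is one step of the cycle, from a complex taken as formed.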